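What sits on the atoms that have to react? The azide `CC(C)(C)[N:4]=[N+:1]=[N-:9]` carries a tert-butyl group on N4, and its terminal nitrogen, N9, carries no substituent. N1 stands between the two. The alkene `C/[CH:6]=[CH:3]/[N+](=O)[O-]` has two distinct ends as well: C3 bears the nitro group and C6 bears a methyl group.

Which bonds must change? Two bonds form on either path. The product holds a five-membered ring of three nitrogens and two carbons. C3-C6 drops to a single bond, and N4-N1 drops to a single bond.

But which nitrogen goes to which carbon? The drawing leaves that open, and it allows two answers. On the path named nitro-bearing carbon at substituted nitrogen, N4-C3 and N9-C6 form: `CC(C)(C)[N:4]=[N+:1]=[N-:9].C/[CH:6]=[CH:3]/[N+](=O)[O-]>>CC(C)(C)[N:4]1[N:1]=[N:9][C@@H:6](C)[C@@H:3]1[N+](=O)[O-]`. This gives `C[C@@H:6]1[N:9]=[N:1][N:4](C(C)(C)C)[C@H:3]1[N+](=O)[O-]`, where the carbon with the nitro group is bonded to the nitrogen with the tert-butyl group. On the path named nitro-bearing carbon at terminal nitrogen, N4-C6 and N9-C3 form: `CC(C)(C)[N:4]=[N+:1]=[N-:9].C/[CH:6]=[CH:3]/[N+](=O)[O-]>>CC(C)(C)[N:4]1[N:1]=[N:9][C@H:3]([N+](=O)[O-])[C@H:6]1C`. This gives `C[C@@H]1[C@@H]([N+](=O)[O-])N=NN1C(C)(C)C`, where the carbon with the methyl group is bonded to that same nitrogen.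

What would a forecaster say from the structures alone? The forecaster reasoned that the nitro group would make the alkene the electron-poor partner. It reasoned that the azide would then be the nucleophilic one. The forecaster expected the filled orbital of the azide to meet the empty orbital of the alkene. The forecaster thought that the empty orbital would have its largest lobe on C6. To the forecaster the filled orbital would have its largest lobe on N4. The forecaster argued that N4 bonding to C6 would be the best match. It judged that the other pairing would be electronically mismatched. It also reasoned that the other pairing would press the tert-butyl group against the nitro group in the forming ring. The forecaster expected that the nitro-bearing carbon at terminal nitrogen path would have the lower barrier. It guessed a size for the gap as well.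

Energies are given in electronic energy at ωB97M-V/def2-TZVP//B3LYP-D3(BJ)/def2-SVP in the gas phase and a barrier is counted from the separated molecules, unless something else is named. The blind forecast that the nitro-bearing carbon at terminal nitrogen path would have the lower barrier holds: the barrier in electronic energy above the separated molecules at ωB97M-V/def2-TZVP//B3LYP-D3(BJ)/def2-SVP in the gas phase on the nitro-bearing carbon at substituted nitrogen path, 18.4 kcal/mol, is higher than that on the nitro-bearing carbon at terminal nitrogen path, 15.1 kcal/mol. As for the size of the gap, the blind forecast of 2.5 kcal/mol for the gap by which the nitro-bearing carbon at terminal nitrogen path would lie below the other, both barriers taken in electronic energy above the separated molecules at ωB97M-V/def2-TZVP//B3LYP-D3(BJ)/def2-SVP in the gas phase, came out 0.8 kcal/mol too small, which counts as a hit.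

Next comes the build of the two saddle points, and for that a yardstick is needed: bond orders are Wiberg bond orders in the IAO basis and charges are IAO charges, at B3LYP-D3(BJ)/def2-SVP. At each transition state the reacting atoms form a ring of five atoms. How far have the new bonds come on the path with the nitro-bearing carbon at the substituted nitrogen? N4-C3 stands at 33% of its change in bond order at the transition state of the nitro-bearing carbon at substituted nitrogen path, and N9-C6 stands at 45% of its change in bond order. And on the other path? N4-C6 stands at 43% of its change in bond order at the transition state of the nitro-bearing carbon at terminal nitrogen path, and N9-C3 stands at 33% of its change in bond order. Where do these saddle points stand along their paths? The transition state is early in both paths.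

Which path does the calculation favour, then? The nitro-bearing carbon at terminal nitrogen path is favoured over the nitro-bearing carbon at substituted nitrogen path, of the paths computed. As one figure, the barrier in electronic energy above the separated molecules at ωB97M-V/def2-TZVP//B3LYP-D3(BJ)/def2-SVP in the gas phase of the nitro-bearing carbon at substituted nitrogen path lies 3.3 kcal/mol above that of the nitro-bearing carbon at terminal nitrogen path.

Can the two transition states be told apart by charge? Start at the substituted end of the azide: the charge on N4 at the transition state of the nitro-bearing carbon at terminal nitrogen path, -0.19 e, and that at the transition state of the nitro-bearing carbon at substituted nitrogen path, -0.19 e, are about the same. At the terminal end, the charge on N9 at the transition state of the nitro-bearing carbon at terminal nitrogen path, -0.14 e, is more positive than that at the transition state of the nitro-bearing carbon at substituted nitrogen path, -0.18 e. The two carbons carry charges too. The calculation has -0.06 e on C6 at the transition state of the nitro-bearing carbon at terminal nitrogen path and -0.14 e on C3. Its rival has -0.08 e on C3 at the transition state of the nitro-bearing carbon at substituted nitrogen path and -0.10 e on C6.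

And the products themselves? The reaction energy in electronic energy between the separate, relaxed molecules of the two sides at ωB97M-V/def2-TZVP//B3LYP-D3(BJ)/def2-SVP in the gas phase on the nitro-bearing carbon at terminal nitrogen path, -27.5 kcal/mol, is higher than that on the nitro-bearing carbon at substituted nitrogen path, -30.6 kcal/mol. One check remains, on the method behind the geometries: the barrier in electronic energy above the separated molecules at B3LYP-D3(BJ)/def2-SVP in the gas phase on the nitro-bearing carbon at substituted nitrogen path, 11.4 kcal/mol, is higher than that on the nitro-bearing carbon at terminal nitrogen path, 9.9 kcal/mol.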